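In `C/[N+:3]([CH2-:6])=[CH:1]\C` the nitrogen N3 carries a methyl group and stands between two carbons. C1 is drawn double-bonded to N3 and bears a methyl group and a hydrogen; C6 is a methylene end with two hydrogens and no carbon substituent. The formal charges sit on this same stretch of atoms, positive on N3 and negative on C6. In `CCCC[C:5]#[CH:7]` the triple bond joins C5, which bears the butyl chain, to C7, which bears a hydrogen alone. Each molecule thus has one substituted and one unsubstituted reacting carbon, and the two ends of the unit C1, N3, C6 can meet the two ends of the triple bond in two ways.

The substituted carbon at substituted carbon path is drawn as `C/[N+:3]([CH2-:6])=[CH:1]\C.CCCC[C:5]#[CH:7]>>CCCC[C:5]1=[CH:7][CH2:6][N:3](C)[C@H:1]1C`. Here C1-C5 and C6-C7 form: the methyl-bearing carbon meets the butyl-bearing carbon, and the methylene end meets the hydrogen-bearing end of the triple bond. The product is `CCCCC1=CCN(C)[C@H]1C`, with the methyl and butyl groups on neighbouring ring carbons. The substituted carbon at unsubstituted carbon path is drawn as `C/[N+:3]([CH2-:6])=[CH:1]\C.CCCC[C:5]#[CH:7]>>CCCC[C:5]1=[CH:7][C@@H:1](C)[N:3](C)[CH2:6]1`. Here C1-C7 and C6-C5 form, and the product is `CCCC[C:5]1=[CH:7][C@@H:1](C)[N:3](C)[CH2:6]1`, with C7 between the methyl-bearing carbon and the butyl-bearing carbon. Both products are five-membered rings that hold N3, and in each C1-N3 drops to a single bond and C5-C7 to a double bond.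

On the progress of bonds, by bond order is meant the Wiberg bond order in the IAO basis, at B3LYP-D3(BJ)/def2-SVP. How long are the new bonds at each transition state, and how far has each come? How high does each barrier stand above the separated molecules? What sets the two transition states apart?

At both transition states the reacting atoms form a ring of five atoms. The calculation finds lengths of 2.58 Å for C1-C5 and 2.54 Å for C6-C7 at the transition state of the substituted carbon at substituted carbon path. The rival structure shows lengths of 2.55 Å for C1-C7 and 2.57 Å for C6-C5 at the transition state of the substituted carbon at unsubstituted carbon path.

Now the heights. Here the level is ωB97M-V/def2-TZVP//B3LYP-D3(BJ)/def2-SVP in the gas phase, energies are told in electronic energy and a barrier is measured from the separated molecules, save where something else is named. For the two barriers, the barrier in electronic energy above the separated molecules at ωB97M-V/def2-TZVP//B3LYP-D3(BJ)/def2-SVP in the gas phase on the substituted carbon at unsubstituted carbon path, -0.9 kcal/mol, and that on the substituted carbon at substituted carbon path, -0.9 kcal/mol, are about the same. Put as a gap, the barrier in electronic energy above the separated molecules at ωB97M-V/def2-TZVP//B3LYP-D3(BJ)/def2-SVP in the gas phase of the substituted carbon at substituted carbon path and that of the substituted carbon at unsubstituted carbon path lie 0.0 kcal/mol apart, which counts as about the same. As a verdict, the substituted carbon at substituted carbon path and the substituted carbon at unsubstituted carbon path lie too close to name a winner.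

Each saddle point can now be read for itself. Which of the two new bonds has come further on the path through C1-C5? In lengths, C6-C7 at the transition state of the substituted carbon at substituted carbon path, 2.54 Å, is shorter than C1-C5, 2.58 Å. As for progress, at the transition state of the substituted carbon at substituted carbon path, C6-C7 and C1-C5 are about equally far along. And on the path through C1-C7? In lengths, C1-C7 at the transition state of the substituted carbon at unsubstituted carbon path, 2.55 Å, and C6-C5, 2.57 Å, are about the same. As for progress, C6-C5 and C1-C7 are about equally far along at the transition state of the substituted carbon at unsubstituted carbon path.

Where along the way from reactants to product do the saddle points stand? In the optimised structures, the transition state is early in both paths. How do the paths compare in progress and synchronicity? Side by side, the two paths are about the same in the mean share of their change in bond order that the two forming bonds have made and the synchronicity, all at the transition state.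

Each path ends at its own ring product, and for these two, the reaction energy in electronic energy between the separate, relaxed molecules of the two sides at ωB97M-V/def2-TZVP//B3LYP-D3(BJ)/def2-SVP in the gas phase on the substituted carbon at unsubstituted carbon path, -91.1 kcal/mol, and that on the substituted carbon at substituted carbon path, -91.4 kcal/mol, are about the same. A second pair of barrier values stands beside the first: the barrier in electronic energy above the separated molecules at B3LYP-D3(BJ)/def2-SVP in the gas phase on the substituted carbon at unsubstituted carbon path, -2.8 kcal/mol, and that on the substituted carbon at substituted carbon path, -2.9 kcal/mol, are about the same.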